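Read from the drawing `C/[CH:5]=[CH:7]\N.N[CH:2]=[O:6]>>C[CH:5]1[CH:2](N)[O:6][CH:7]1N`, the reacting atoms carry these groups: in the enamine `C/[CH:5]=[CH:7]\N`, an amino group on C7 and a methyl group on C5, drawn cis across their double bond, with one hydrogen on each of these two carbons; in formamide `N[CH:2]=[O:6]`, an amino group and one hydrogen on C2, which is doubly bonded to O6. A carbon-carbon bond forms, a carbon-oxygen bond forms, a carbon-carbon double bond becomes a single bond and a carbon-oxygen double bond becomes a single bond: this pattern the step shares with the other members of its class, steps that start from two molecules, all from a public data set, all recomputed alike. Membership goes by the changing bonds and by which of them share an atom, not by what else the molecules bear; the largest member has 10 non-hydrogen atoms.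

The enamine brings its two alkene carbons to the step, and formamide brings the two atoms of its carbonyl group. The nitrogen of each molecule stands directly on a reacting carbon, C7 in the enamine and C2 in formamide. Between the molecules, C5-C2 forms as the new carbon-carbon bond and C7-O6 forms as the new carbon-oxygen bond. Within them, C7-C5 drops to a single bond and C2-O6 drops to a single bond. At the saddle point the reacting atoms form a ring of four atoms. The product `C[CH:5]1[CH:2](N)[O:6][CH:7]1N` is an oxetane, whose new four-membered ring holds one oxygen and three carbons. Each of the two ring carbons bonded to oxygen now bears an amino group and a hydrogen, and the ring carbon between them bears the methyl group and a hydrogen.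

On geometries from B3LYP-D3(BJ)/def2-SVP throughout: electronic energies in the gas phase, with barriers from the separated molecules. -5.4 kcal/mol: by so much this step's barrier moves from B3LYP/def2-SVP, 46.1 kcal/mol, to B3LYP-D3(BJ)/def2-SVP, 40.7 kcal/mol. For that change the class's median is -5.7 kcal/mol over 193 steps computed alike; eight of ten lie between -7.1 kcal/mol and -4.8 kcal/mol; this step lies inside that span. A next step of this class computed alike: its barrier at B3LYP/def2-SVP plus the class's median, give or take 1.4 kcal/mol, is what to expect at B3LYP-D3(BJ)/def2-SVP: it held in eight of ten or more of these steps. This step's own two misses: 5.4 kcal/mol with nothing added, 0.3 kcal/mol with the median added (40.4 kcal/mol against 40.7 kcal/mol); the second is within the allowance. The 193 steps counted include this step.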